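Four carbons make up the ring on the left of `O=[C:5]1[CH:2]=[C:8](Cl)[C@@H:4]1C(F)F>>O=[C:5]=[CH:2]/[C:8](Cl)=[CH:4]\C(F)F`. The oxygen of the carbonyl group stands on C5, a chlorine stands on C8, and a hydrogen stands on C2. The difluoromethyl group stands on C4, which also carries a hydrogen and is joined to both C5 and C8. Reading across to the right-hand side, C5-C4 breaks, so the ring opens into a chain. C5-C2 rises to a double bond, C8-C4 rises to a double bond, and C2-C8 drops to a single bond.

The step drawn here, read from left to right, is an electrocyclic ring opening of a cyclobutenone to a vinylketene.

The saddle point and the minima on both sides were optimised at B3LYP-D3(BJ)/def2-SVP, and every other level in this text is a single point on those structures. How high is the barrier at the level that found them, and what is the energy between the two sides?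

What follows is electronic energy at B3LYP-D3(BJ)/def2-SVP in the gas phase wherever nothing else is named, with each barrier counted from the reactant at its lowest located minimum. The step meets a 24.4 kcal/mol barrier in electronic energy above the reactant at its lowest located minimum at B3LYP-D3(BJ)/def2-SVP in the gas phase. Across the step the calculation has a reaction energy in electronic energy between the separate, relaxed molecules of the two sides at B3LYP-D3(BJ)/def2-SVP in the gas phase that comes to -3.1 kcal/mol.

The atoms now stay where that optimisation left them, and the open question is what each further level makes of them. What does B3LYP-D3(BJ)/def2-TZVP give for the two energies? Here the step meets a 22.6 kcal/mol barrier in electronic energy above the reactant at its lowest located minimum at B3LYP-D3(BJ)/def2-TZVP//B3LYP-D3(BJ)/def2-SVP in the gas phase. In electronic energy in the gas phase, the change from B3LYP-D3(BJ)/def2-SVP to B3LYP-D3(BJ)/def2-TZVP//B3LYP-D3(BJ)/def2-SVP lowers the barrier, counted from the reactant at its lowest located minimum, by 1.8 kcal/mol. The two sides stand at a reaction energy in electronic energy between the separate, relaxed molecules of the two sides at B3LYP-D3(BJ)/def2-TZVP//B3LYP-D3(BJ)/def2-SVP in the gas phase that comes to -5.5 kcal/mol.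

Take PBE0-D3(BJ)/def2-TZVP next: what are its numbers for this saddle point? The calculation arrives at a 26.3 kcal/mol barrier in electronic energy above the reactant at its lowest located minimum at PBE0-D3(BJ)/def2-TZVP//B3LYP-D3(BJ)/def2-SVP in the gas phase. In electronic energy in the gas phase, the change from B3LYP-D3(BJ)/def2-SVP to PBE0-D3(BJ)/def2-TZVP//B3LYP-D3(BJ)/def2-SVP raises the barrier, counted from the reactant at its lowest located minimum, by 1.8 kcal/mol. For the two sides there is a reaction energy in electronic energy between the separate, relaxed molecules of the two sides at PBE0-D3(BJ)/def2-TZVP//B3LYP-D3(BJ)/def2-SVP in the gas phase that comes to 0.3 kcal/mol.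

And ωB97X-D/def2-TZVP, on the same structures? This step now has a 28.6 kcal/mol barrier in electronic energy above the reactant at its lowest located minimum at ωB97X-D/def2-TZVP//B3LYP-D3(BJ)/def2-SVP in the gas phase. In electronic energy in the gas phase, the change from B3LYP-D3(BJ)/def2-SVP to ωB97X-D/def2-TZVP//B3LYP-D3(BJ)/def2-SVP raises the barrier, counted from the reactant at its lowest located minimum, by 4.2 kcal/mol. Between the chain and the ring stands a reaction energy in electronic energy between the separate, relaxed molecules of the two sides at ωB97X-D/def2-TZVP//B3LYP-D3(BJ)/def2-SVP in the gas phase that comes to -0.1 kcal/mol.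

What remains for ωB97M-V/def2-TZVP? The saddle point lies at a 27.6 kcal/mol barrier in electronic energy above the reactant at its lowest located minimum at ωB97M-V/def2-TZVP//B3LYP-D3(BJ)/def2-SVP in the gas phase. In electronic energy in the gas phase, the change from B3LYP-D3(BJ)/def2-SVP to ωB97M-V/def2-TZVP//B3LYP-D3(BJ)/def2-SVP raises the barrier, counted from the reactant at its lowest located minimum, by 3.2 kcal/mol. The two sides come out with a reaction energy in electronic energy between the separate, relaxed molecules of the two sides at ωB97M-V/def2-TZVP//B3LYP-D3(BJ)/def2-SVP in the gas phase that comes to -0.9 kcal/mol.

One level is left, and it carries a different basis set from the three before it. What does M06-2X/6-31G(d) say of this step? Its saddle point lies at a 28.5 kcal/mol barrier in electronic energy above the reactant at its lowest located minimum at M06-2X/6-31G(d)//B3LYP-D3(BJ)/def2-SVP in the gas phase. In electronic energy in the gas phase, the change from B3LYP-D3(BJ)/def2-SVP to M06-2X/6-31G(d)//B3LYP-D3(BJ)/def2-SVP raises the barrier, counted from the reactant at its lowest located minimum, by 4.1 kcal/mol. Between the ring and the chain, the calculation ends with a reaction energy in electronic energy between the separate, relaxed molecules of the two sides at M06-2X/6-31G(d)//B3LYP-D3(BJ)/def2-SVP in the gas phase that comes to 0.1 kcal/mol.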